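A: Read `C[C:2]1=[CH:8][CH2:1][CH:7]=[C:11](c2ccc([N+](=O)[O-])cc2)[CH2:3]1>>C[c:2]1[cH:8][cH:1][cH:7][c:11](-c2ccc([N+](=O)[O-])cc2)[cH:3]1.[H][H]` and the bonds to be made and broken are three: H1-H3 forms, H1-C1 breaks and C3-H3 breaks.

B: Do H1 and H3 leave the same carbon?

A: They leave two different carbons. C1 carries H1 and C3 carries H3, and both are methylene carbons of a ring of six carbons. Going round that ring from C1 you pass C8 and C2 to reach C3, or C7 and C11 to reach C3, so each way takes three bonds and the two carbons stand opposite each other.

B: What else sits on the ring?

A: C2 carries the methyl group, and C11 carries a phenyl ring with a nitro group para to the bond that joins it to C11. C8 and C7 each carry one hydrogen. No bond to the methyl group or to the nitrophenyl group changes in this step.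

B: So what happens to the ring itself when those two hydrogens leave?

A: C1 and C3 each keep one hydrogen and become carbons of a benzene ring. The reactant has two ring double bonds, C8-C2 and C11-C7, with the methylene carbons between them. C1-C8, C1-C7, C2-C3 and C3-C11 gain double-bond character. C8-C2 and C11-C7 are drawn double on the reactant side and as bonds of the benzene ring on the product side.

B: And what comes out at the far end?

A: The products are `C[c:2]1[cH:8][cH:1][cH:7][c:11](-c2ccc([N+](=O)[O-])cc2)[cH:3]1` and molecular hydrogen, `[H][H]`. In the new benzene ring, C2 and C11 flank C3, so the methyl group and the nitrophenyl group stand meta to each other.

B: How high is the saddle point between those two ends?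

A: Each number in a solvent rests on single points at the gas-phase geometries, in electronic energy at B3LYP-D3(BJ)/def2-SVP, and is set against the gas phase; the barrier is counted from the minimum at the reactant end of the path; up to 0.5 kcal/mol counts as about the same.

A: For this step the calculation finds a barrier of 46.4 kcal/mol in the gas phase.

B: The conductor-like model lowers the barrier by 0.2 kcal/mol in acetonitrile and lowers it by 0.1 kcal/mol in toluene: both count as about the same as in the gas phase.

A: SMD leaves the barrier unchanged to the tenth of a kcal/mol in acetonitrile and raises it by 0.1 kcal/mol in toluene: both count as about the same as in the gas phase.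

B: Which of the two continuum models is used, the conductor-like one or SMD, moves the barrier by no more than 0.5 kcal/mol for either solvent.

A: Charges are IAO charges.

B: The named atoms are the six ring carbons C1, C2, C3, C7, C8 and C11 with the hydrogens H1 and H3; at them H1-H3 forms, H1-C1 and C3-H3 break, and the six ring bonds change order.

A: At the transition state the named atoms bear 0.36 e less charge, signs aside, than at the reactant end of the path.

B: Take 100 steps computed alike whose named atoms bear over 0.10 e less charge, signs aside, at the transition state: acetonitrile in the conductor-like model lowers the barrier in 31 of them, leaves it about the same in 35 and raises it in 34; this step is among the 35 with about the same barrier; in SMD acetonitrile leaves this step's barrier about the same.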